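`COC(=O)c1ccc([C:9]2=[CH:6][CH2:1]O[CH2:3]2)cc1`

C1 and C3, the two carbons that lose hydrogen, are each bonded to the ring oxygen, and each carries two hydrogens as drawn. C1 has C6 as its other ring neighbour, and C3 has C9. C6 and C9 share the double bond of the ring. C9 also carries the benzene ring, and the methyl ester group stands para to C9 on that benzene ring. Neither C1 nor C3 carries this aryl group. The reactant `COC(=O)c1ccc([C:9]2=[CH:6][CH2:1]O[CH2:3]2)cc1` holds a ring of five members, with one oxygen and one carbon-carbon double bond.

One hydrogen leaves each of the two carbons, H1 from C1 and H3 from C3. H1-C1 breaks, C3-H3 breaks, and H1-H3 forms as the new bond. In the drawn furan ring of `COC(=O)c1ccc(-[c:9]2[cH:6][cH:1]o[cH:3]2)cc1`, C1-C6 and C9-C3 have gained double-bond character and C6-C9 has dropped to a single bond. The step drawn here, read from left to right, is a loss of dihydrogen from a five-membered ring (a 1,4-elimination across the ring).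

The forecaster pictured H1, C1, C6, C9, C3 and H3 as one cyclic array. It reasoned that the step would be the reverse of adding hydrogen across the ends of a diene. The forecaster reasoned that forming the furan ring would drive the step, and it argued that breaking two bonds to make one would be costly. The barrier was expected to reflect that cost. The forecaster reasoned that the two leaving hydrogens would sit in nearly equivalent environments, and it concluded that their bonds to carbon would lengthen in concert. H1-H3 was expected to form as those two bonds broke. The forecaster judged the step to be pericyclic and close to thermoneutral, so it expected a transition state roughly midway between reactant and product. The whole motion was expected to run as a single continuous stage, with no plateau along the way.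

The path can now be followed from the reactant end. Unless something else is named, an energy here is an electronic energy at B3LYP-D3(BJ)/def2-SVP in the gas phase, and a barrier is counted from the minimum at the reactant end of the path. Charges are IAO charges and bond orders are Wiberg bond orders in the IAO basis. The atoms to watch are the two leaving hydrogens and the two ring carbons that hold them, and three distances describe them. At 1% of the stretch of the path in which the bonds change the electronic energy at B3LYP-D3(BJ)/def2-SVP in the gas phase is 22.1 kcal/mol above the minimum at the reactant end of the path, with H1-H3 at 1.67 Å (bond order 0.04), H1-C1 at 1.17 Å (0.87), C3-H3 at 1.16 Å (0.87).

How high is the saddle point that lies ahead on this path? The calculation finds a barrier in electronic energy above the minimum at the reactant end of the path at B3LYP-D3(BJ)/def2-SVP in the gas phase that comes to 51.3 kcal/mol. Beside it stands a barrier in electronic energy above the minimum at the reactant end of the path at ωB97M-V/def2-TZVP//B3LYP-D3(BJ)/def2-SVP in the gas phase that comes to 54.0 kcal/mol. For the height of the climb, the blind forecast of 49.0 kcal/mol for the barrier in electronic energy above the minimum at the reactant end of the path at B3LYP-D3(BJ)/def2-SVP in the gas phase came out 2.3 kcal/mol too low.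

Where on the stretch does the saddle point lie, and what do the three distances look like there? The transition state lies at 38% of the stretch of the path in which the bonds change. At 38% of the stretch of the path in which the bonds change the electronic energy at B3LYP-D3(BJ)/def2-SVP in the gas phase is 51.3 kcal/mol above the minimum at the reactant end of the path, with H1-H3 at 1.06 Å (bond order 0.42), H1-C1 at 1.52 Å (0.45), C3-H3 at 1.50 Å (0.47). At the transition state, H1-C1 and C3-H3 are about equally far along. Regarding the place of the saddle point, the blind forecast that the transition state would be central holds: judged by how far the bond changes have come, the transition state is central.

Do the two bonds to the ring carbons keep pace over the whole path? Along the path H1-C1 and C3-H3 change together. And how far along the stretch does each of the three bonds reach its midpoint? H1-C1 is half changed at 37% of the stretch of the path in which the bonds change, C3-H3 is half changed at 38% of that stretch, and H1-H3 is half changed at 42% of that stretch. As for the sequence, the blind forecast that the two bonds would change together along the path is left without a verdict here. The forecast that the path would run in one stage holds: the path runs in one stage.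

Further along the stretch, the same three distances are the ones to read again, now on the far side of the saddle point. At 50% of the stretch of the path in which the bonds change the electronic energy at B3LYP-D3(BJ)/def2-SVP in the gas phase is 48.1 kcal/mol above the minimum at the reactant end of the path, with H1-H3 at 0.90 Å (bond order 0.63), H1-C1 at 1.65 Å (0.27), C3-H3 at 1.63 Å (0.28). At 50% of that stretch the path is not yet at its end: the energy there lies 35.6 kcal/mol above the minimum at the product end of the path. The calculation gives a 12.5 kcal/mol reaction energy in electronic energy between the minima at the two ends of the path at B3LYP-D3(BJ)/def2-SVP in the gas phase. In electronic energy at this level, the step lies further uphill than the forecaster's guess of close to thermoneutral.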